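In `C/[CH:6]=[S+:2]/[O-:4]` the carbon C6 carries a methyl group and one hydrogen, and its neighbour S2 carries the oxygen O4. In `N#CC[C:9]1=[CH:8]CCCC1` the ring carbon C9 carries a cyanomethyl group, and C8, the other end of the double bond, carries one hydrogen. The step as drawn is `C/[CH:6]=[S+:2]/[O-:4].N#CC[C:9]1=[CH:8]CCCC1>>C[C@H:6]1[S:2][O:4][C@@:9]2(CC#N)CCCC[C@@H:8]12`.

The step drawn here, read from left to right, is a 1,3-dipolar cycloaddition of a sulfine (a thiocarbonyl oxide) to an alkene. The ring that holds the reacting double bond sits under the dipole's middle atom, and the group on that ring's reacting carbon points away from that atom.

Which bonds change in the drawing? C6-C8 forms and O4-C9 forms, so a new ring of five atoms closes on the six-membered ring. C6-S2 and C8-C9 each drop to a single bond.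

What barrier do these structures suggest? The forecaster judged the alkene unactivated. It reasoned that the methyl group on C6 and the substitution at both alkene carbons would make the approach demanding.

And what of the energy of the whole step? The forecaster reasoned that trading two pi bonds for two sigma bonds would be strongly favourable. It expected the weak sulfur-oxygen single bond and the new fused ring to give part of that gain back. The product should still lie clearly below the reactants, in its view.

How high is the barrier, then? What follows is electronic energy at ωB97M-V/def2-TZVP on geometries from B3LYP-D3(BJ)/def2-SVP in the gas phase wherever nothing else is named, with each barrier counted from the separated molecules. The calculation gives a barrier in electronic energy above the separated molecules at ωB97M-V/def2-TZVP//B3LYP-D3(BJ)/def2-SVP in the gas phase that comes to 19.4 kcal/mol. The blind forecast of 22.0 kcal/mol for the barrier in electronic energy above the separated molecules at ωB97M-V/def2-TZVP//B3LYP-D3(BJ)/def2-SVP in the gas phase was 2.6 kcal/mol too high.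

What becomes of that number as the kind of energy changes? Zero-point energy brings a barrier in electronic energy with zero-point energy above the separated molecules at ωB97M-V/def2-TZVP//B3LYP-D3(BJ)/def2-SVP in the gas phase that comes to 20.8 kcal/mol. Enthalpy gives a barrier in enthalpy above the separated molecules at ωB97M-V/def2-TZVP//B3LYP-D3(BJ)/def2-SVP in the gas phase that comes to 20.4 kcal/mol. Free energy comes in as a barrier in free energy (harmonic, 1 atm) above the separated molecules at ωB97M-V/def2-TZVP//B3LYP-D3(BJ)/def2-SVP in the gas phase that comes to 33.6 kcal/mol. The treatment of the low modes leads to a barrier in free energy (low modes after Grimme, 1 atm) above the separated molecules at ωB97M-V/def2-TZVP//B3LYP-D3(BJ)/def2-SVP in the gas phase that comes to 34.3 kcal/mol.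

One choice remains open. The standard state of a free energy for dissolved molecules is a concentration of a mole per litre, in place of a fixed pressure. In that state the calculation arrives at a barrier in free energy (harmonic, 1 M) above the separated molecules at ωB97M-V/def2-TZVP//B3LYP-D3(BJ)/def2-SVP in the gas phase that comes to 31.7 kcal/mol. With the low-mode treatment kept, the same state yields a barrier in free energy (low modes after Grimme, 1 M) above the separated molecules at ωB97M-V/def2-TZVP//B3LYP-D3(BJ)/def2-SVP in the gas phase that comes to 32.4 kcal/mol.

Where does the step lead? The path ends with a -33.0 kcal/mol reaction energy in electronic energy between the minima at the two ends of the path at ωB97M-V/def2-TZVP//B3LYP-D3(BJ)/def2-SVP in the gas phase. The geometry method finds a -37.7 kcal/mol reaction energy in electronic energy between the minima at the two ends of the path at B3LYP-D3(BJ)/def2-SVP in the gas phase. The two sides show a -38.4 kcal/mol reaction energy in electronic energy between the separate, relaxed molecules of the two sides at ωB97M-V/def2-TZVP//B3LYP-D3(BJ)/def2-SVP in the gas phase. The blind forecast of -28.0 kcal/mol for the reaction energy in electronic energy between the separate, relaxed molecules of the two sides at ωB97M-V/def2-TZVP//B3LYP-D3(BJ)/def2-SVP in the gas phase was 10.4 kcal/mol too high.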